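`C[C@]1(C2CC2)C[C@@H:3]2[N:7]=[N:1][C@H:2]1[CH:4]=[N:9]2>>C[C@]1(C2CC2)C[CH:3]=[N:9][CH:4]=[CH:2]1.[N:1]#[N:7]`

`CC1(C)C[C@H:3]2[N:7]=[N:1][C@@H:2]1[CH:4]=[N:9]2>>CC1(C)C[CH:3]=[N:9][CH:4]=[CH:2]1.[N:1]#[N:7]`

The two reactions drawn here belong to one class: read from left to right, each is a retro-Diels-Alder loss of dinitrogen from the bridged adduct of an azine and an alkene or allene.

What stays the same in both reactions is the bicyclic core and what happens to it. Each starting molecule has two bridgehead carbons, C2 and C3, joined by three bridges of two atoms each. One bridge is N1-N7, drawn as a nitrogen-nitrogen double bond. The second is C4-N9, drawn as a carbon-nitrogen double bond, with C4 on C2 and N9 on C3. The third is saturated: a methylene on C3 and a quaternary carbon on C2.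

In each reaction C2-N1 and N7-C3 break, and no two atoms that were apart become bonded. N1 and N7 leave as dinitrogen, drawn with a triple bond. C2-C4 rises to a double bond, C3-N9 rises to a double bond, and N9-C4 drops to a single bond. Besides dinitrogen, the product is a six-membered ring holding one nitrogen, N9.

The one change sits on the quaternary carbon. This carbon bears a methyl group in both members. Its other group is a cyclopropyl group in the cyclopropyl member and a second methyl group in the methyl member. The quaternary carbon keeps all four of its bonds and stands directly next to C2, a reacting atom.

One set of geometries, from B3LYP-D3(BJ)/def2-SVP, serves both levels; which barrier is the lower is said only for gaps over 1.0 kcal/mol; the zero of both barriers is the reactant at its lowest located minimum; the numbers compared are electronic energies in the gas phase.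

The barriers at B3LYP-D3(BJ)/def2-SVP are 9.4 kcal/mol for the cyclopropyl member and 8.2 kcal/mol for the methyl member: the methyl member has the lower barrier, by 1.2 kcal/mol.

For the cyclopropyl member the barrier at ωB97M-V/def2-TZVP is 13.1 kcal/mol, for the methyl member it is 11.7 kcal/mol; between the two lies a gap of 1.4 kcal/mol, the methyl member being the lower.

Between B3LYP-D3(BJ)/def2-SVP and ωB97M-V/def2-TZVP the two barriers move by +3.7 kcal/mol (the cyclopropyl member) and +3.5 kcal/mol (the methyl member): the gap (the methyl member's barrier less the cyclopropyl member's) goes from -1.2 kcal/mol to -1.4 kcal/mol and so moves by 0.2 kcal/mol.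

For the 416 pairs counted in this class, which 385 reactions make up, a barrier's move has a median size of 3.4 kcal/mol, a gap's move one of 0.2 kcal/mol, and eight of ten gaps move by no more than 0.4 kcal/mol; where the gap is called at B3LYP-D3(BJ)/def2-SVP, in 71 pairs, the order holds at ωB97M-V/def2-TZVP in 56, turns in none and is too close to call in 15; this pair is one of those counted.

Where a further pair of the class comes in, the gap at ωB97M-V/def2-TZVP is estimated as the gap at B3LYP-D3(BJ)/def2-SVP, plus or minus 0.4 kcal/mol in eight cases of ten; against a gap's 0.2 kcal/mol, a barrier's own median move is 3.4 kcal/mol: twice as much or more; these numbers leave aside how near either level comes to the truth.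

The gap of this pair moves by 0.2 kcal/mol, which lies within the 0.4 kcal/mol that covers eight cases of ten; the methyl member has the lower barrier at B3LYP-D3(BJ)/def2-SVP and at ωB97M-V/def2-TZVP alike: the order holds.

How often such an estimate holds was counted on some computed cases of the class; for further cases it may hold less often.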